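This case concerns a pyridine with two substituents on neighbouring ring carbons, and the reacting atoms can be read off the drawing: `CC(C)Cc1ccc[n:9][c:4]1[N:5]=[N+:3]=[N-:8]>>CC(C)Cc1ccc[n:9]2[c:4]1[n:5][n:3][n:8]2`. C4 stands next to the ring nitrogen N9 and carries the azide group through N5. The chain of that group runs from N5 through the central nitrogen N3 to the terminal nitrogen N8, and it is drawn with a formal positive charge on N3 and a formal negative charge on N8. On the other side of C4 lies the ring carbon that carries the isobutyl group, joined to the ring through its methylene end. That group takes no part in the bonds that change. N9 is drawn with two ring neighbours and no substituent of its own, and it stands one bond from C4, so N8 at the end of the azide chain and N9 are the two atoms between which a new link can close. Counting along the drawn path from N9 through C4, N5 and N3 to N8 gives five atoms, so a bond from N8 to N9 closes a five-membered ring. The product `CC(C)Cc1ccc[n:9]2[n:8][n:3][n:5][c:4]12` has that ring, and it shares N9 and C4 with the six-membered ring of the starting azide. N9-N8 is the one bond that forms, and the drawing has no bond that breaks: the product is an isomer of `CC(C)Cc1ccc[n:9][c:4]1[N:5]=[N+:3]=[N-:8]`. C4-N5, a single bond as drawn in the reactant, gains double-bond character. The formal charges of the azide group are absent from the drawing of the product, where N9 carries three bonds within the two rings.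

Each number in a solvent rests on single points at the gas-phase geometries, in electronic energy at B3LYP-D3(BJ)/def2-SVP, and is set against the gas phase; the barrier is counted from the minimum at the reactant end of the path; up to 0.5 kcal/mol counts as about the same. The calculation gives this ring closure a barrier of 19.6 kcal/mol in the gas phase. Acetonitrile lowers the barrier by 1.1 kcal/mol in the conductor-like model and lowers it by 1.8 kcal/mol in SMD. Toluene lowers the barrier by 0.5 kcal/mol in the conductor-like model and lowers it by 1.1 kcal/mol in SMD: the first counts as about the same as in the gas phase. Acetonitrile leaves the barrier 0.6 kcal/mol below where toluene leaves it, both in the conductor-like model. Charges are IAO charges. The labelled atoms are the ring nitrogen N9, the ring carbon C4 and the azide nitrogens N5, N3 and N8; at them N9-N8 forms, C4-N5 gains double-bond character and N3-N8 changes in bond order. Signs aside, the labelled atoms bear 0.36 e less charge at the transition state than at the reactant end of the path. In every 100 steps computed alike whose labelled atoms bear over 0.10 e less charge, signs aside, at the transition state, acetonitrile in the conductor-like model lowers the barrier in 31, raises it in 33 and leaves it about the same in 36: this step belongs to the 31 with the lower barrier; in SMD acetonitrile lowers this step's barrier.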